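`O=c1o[cH:6][cH:4][cH:5][c:7]1C(F)(F)F.c1coc([C:9]#[CH:8])n1`

What has to be made and broken between C7, C9, C6 and C8 in `O=c1o[cH:6][cH:4][cH:5][c:7]1C(F)(F)F.c1coc([C:9]#[CH:8])n1>>O=C1O[C@@H:6]2[CH:4]=[CH:5][C@@:7]1(C(F)(F)F)[C:9](c1ncco1)=[CH:8]2`?

The step drawn here, read from left to right, is a Diels-Alder reaction of a 2-pyrone with an alkyne.

Two bonds form, C7-C9 and C6-C8, and no bond breaks as drawn.

Which molecules bring these atoms? On the left stands the pyrone, a six-membered ring with a ring oxygen and a carbonyl carbon. C6 is bonded to the ring oxygen and C7 to the carbonyl carbon, and the chain C6, C4, C5, C7 completes the ring. Its partner is an oxazole with an ethynyl group on the carbon between the oxazole oxygen and nitrogen. C9 is the alkyne carbon bonded to the oxazole ring, and C8 is the terminal alkyne carbon.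

What sits at the four reacting atoms? C7 carries the trifluoromethyl group and no hydrogen. C6 carries one hydrogen. C9 carries the oxazole ring, and C8 carries one hydrogen.

What stands on the right? The product is a single bicyclic lactone. C6, C4, C5, C7, C9 and C8 make a new six-membered carbocycle, and the carbonyl carbon and the lactone oxygen span it as a two-atom bridge between C7 and C6.

Which drawn bonds differ between the two sides? C5-C4 rises to a double bond. C7-C5 drops to a single bond, and C4-C6 likewise. C9-C8 is a triple bond on the left and a double bond on the right.

Each reaction energy is taken between the separate, relaxed molecules of the two sides; one set of geometries, optimised at B3LYP-D3(BJ)/def2-SVP, serves both levels; all energies are electronic energies in the gas phase. The reaction energy of this step is -37.4 kcal/mol at B3LYP-D3(BJ)/def2-SVP, -28.8 kcal/mol at B3LYP-D3(BJ)/def2-TZVP; the shift is +8.6 kcal/mol. For this class (389 counted steps), the shift has its median at +7.0 kcal/mol; +6.3 kcal/mol to +8.0 kcal/mol holds eight of ten; among those counted, this step lies over that span. For a further step in this class, the reaction energy at B3LYP-D3(BJ)/def2-TZVP is estimated as the one at B3LYP-D3(BJ)/def2-SVP plus 7.0 kcal/mol, allowing 1.0 kcal/mol, as far as that span reaches from the median; such a margin covers the move from one level to the other and says nothing of the error left at the second. Worked on this step, -37.4 kcal/mol plus 7.0 kcal/mol makes -30.4 kcal/mol; at B3LYP-D3(BJ)/def2-TZVP the calculation gives -28.8 kcal/mol; 1.6 kcal/mol apart, outside the margin. B3LYP-D3(BJ)/def2-TZVP puts this step's reaction energy too high: on the same geometries ωB97M-V/def2-TZVP gives -39.2 kcal/mol.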